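I begin with what the forecaster could see. It had the two structures, the bonds that change, the level and the medium. It had no number of the calculation. I take the same seat and read the drawing. The step as drawn is `CC[C:5]#[N+:1][CH2-:8].CCC(=O)/[CH:3]=[CH:2]/C>>CCC(=O)[C@H:3]1[CH2:8][N:1]=[C:5](CC)[C@@H:2]1C`. As drawn, from left to right, this step is a 1,3-dipolar cycloaddition of a nitrile ylide to an alkene. Partner A is `[CH2-:8][N+:1]#[C:5]CC`, which bears N1, C5 and C8, and partner B is `C/[CH:2]=[CH:3]/C(=O)CC`, which bears C2 and C3.

I read partner A from end to end. C8 is a methylene end with a formal negative charge. N1 bears a formal positive charge and sits between C8 and C5. C5 carries an ethyl group. Now partner B. C2 and C3 share the double bond. C2 carries a methyl group. C3 carries the carbonyl group, and an ethyl group stands on the other side of that carbonyl. Two bonds form, C5-C2 and C8-C3. The product holds a five-membered ring. That ring contains one carbon-nitrogen double bond.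

Now I retell the forecast. It reasoned that partner A should be strongly nucleophilic. The forecaster expected a small gap between the filled orbital of partner A and the empty orbital of partner B. That gap should give a low barrier. The forecaster thought the methyl group on C2 and the acyl group on C3 would each add some cost. The forecaster reasoned that C2 should be the electron-poor end of the alkene. It expected C5 to reach C2 first. The forecaster expected C5-C2 to be the shorter forming bond. It expected C8-C3 to lag and stay longer. The forecaster concluded that a low barrier and a strongly exothermic step should leave both forming bonds long. It expected an early transition state.

I leave the drawing and go to the optimised saddle point. The structure has C5-C2 measuring 2.31 Å at the transition state. The forecast of 2.25 Å for C5-C2 was 0.06 Å too short, which counts as a hit. I go on to the methylene end of partner A. There the calculation has C8-C3 measuring 2.86 Å. The forecast of 2.55 Å for C8-C3 was 0.31 Å too short. For scale I look down the path. The closed ring has C5-C2 measuring 1.53 Å at the product end of the path and C8-C3 measuring 1.57 Å.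

How far have the bonds come? Charges are IAO charges and bond orders are Wiberg bond orders in the IAO basis, at B3LYP-D3(BJ)/def2-SVP. At the saddle point I read a C5-C2 bond order of 0.25 at the transition state and a C8-C3 bond order of 0.12. The old bonds stand beside these, with a C2-C3 bond order of 1.59 and a C8-N1 bond order of 1.51. On average the two forming bonds stand at 19% of their change in bond order. I also note a synchronicity of 0.65 at the transition state. Regarding the look of the transition state, the blind forecast that the transition state would be early holds: this is an early transition state.

I turn to the charge on each partner. Partner A has given up 0.21 e of charge at the transition state, and partner B has taken up 0.21 e of charge at the transition state. At C5 I set -0.06 e on C5 at the reactant end of the path beside 0.07 e on C5 at the transition state.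

Now I need energies. Unless something else is named, barriers are counted from the separated molecules and given in electronic energy, in the gas phase, at PBE0-D3(BJ)/def2-TZVP//B3LYP-D3(BJ)/def2-SVP. Reaching the saddle point has a price. The price starts with 5.4 kcal/mol of electronic energy to distort partner A into its transition-state shape at B3LYP-D3(BJ)/def2-SVP in the gas phase. Next stands 4.5 kcal/mol of electronic energy to distort partner B into its transition-state shape at B3LYP-D3(BJ)/def2-SVP in the gas phase. Against these stands an electronic interaction energy of -13.5 kcal/mol between the two distorted partners at the transition state at B3LYP-D3(BJ)/def2-SVP in the gas phase. The step as a whole has a reaction energy of -75.6 kcal/mol in electronic energy between the separate, relaxed molecules of the two sides at PBE0-D3(BJ)/def2-TZVP//B3LYP-D3(BJ)/def2-SVP in the gas phase.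

One question remains: how high is the saddle point? The calculation first places it at a 2.4 kcal/mol barrier in electronic energy above the complex of the two partners at PBE0-D3(BJ)/def2-TZVP//B3LYP-D3(BJ)/def2-SVP in the gas phase. From the other starting point it has a -3.1 kcal/mol barrier in electronic energy above the separated molecules at PBE0-D3(BJ)/def2-TZVP//B3LYP-D3(BJ)/def2-SVP in the gas phase. The blind forecast of 8.0 kcal/mol for the barrier in electronic energy above the separated molecules at PBE0-D3(BJ)/def2-TZVP//B3LYP-D3(BJ)/def2-SVP in the gas phase was 11.1 kcal/mol too high. Counted from the separated molecules this barrier is negative: the two first bind to a complex 5.5 kcal/mol below them, and the saddle point still lies below where they started.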